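Take the groups around the reacting atoms in `CN(C)C(=O)[C@H:1]([CH3:6])[Se@:2](C)=[O:7]>>CN(C)C(=O)[CH:1]=[CH2:6].C[Se:2][OH:7]`: C1 carries the dimethylamide carbonyl group, one hydrogen, the methyl carbon C6 and Se2, and Se2 carries a methyl group and the doubly bonded O7.

As drawn, from left to right, this step is a selenoxide syn elimination.

What do you find on each side? On the left stands one molecule, `[CH3:6][C@@H:1](C(=O)N(C)C)[Se@:2](C)=[O:7]`, with a configuration drawn at both C1 and Se2. On the right stand two molecules. The first is `[CH2:6]=[CH:1]C(=O)N(C)C`, an alkene with the dimethylamide carbonyl group and one hydrogen on C1 and a methylene end at C6. The second is `C[Se:2][OH:7]`, in which Se2 carries a methyl group and a hydroxyl group made up of O7 and the former H6. Neither product has a drawn configuration at these atoms.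

Which bond is new? H6-O7 forms. H6 is one of the three hydrogens on C6, and it passes from C6 to O7. You therefore lose H6-C6. Which other bond is gone? C1-Se2 breaks, and this separates the selenium-containing molecule from the alkene. What about the bonds that remain? C6-C1 rises to a double bond, and Se2-O7 drops to a single bond.

By reaction energy is meant the difference between the separate, relaxed molecules of the two sides; electronic energies in the gas phase are used throughout; both levels are run on one set of geometries, from B3LYP-D3(BJ)/def2-SVP.

From M06-2X/def2-TZVP to ωB97M-V/def2-TZVP this step's reaction energy goes from 5.7 kcal/mol to 6.4 kcal/mol; the shift is +0.7 kcal/mol.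

Within the class, over 99 counted steps, the shift has a median of +1.0 kcal/mol, eight of ten from +0.6 kcal/mol to +1.4 kcal/mol; this step, one of those counted, lies inside that span.

As to a further step of the class, the class's rule gives its reaction energy at ωB97M-V/def2-TZVP as the one at M06-2X/def2-TZVP plus 1.0 kcal/mol; the margin is 0.4 kcal/mol, as far as that span reaches from the median; what the margin covers is the shift's spread among the counted steps, not the error of either level.

Applied to this step, the rule turns 5.7 kcal/mol into 6.7 kcal/mol (plus 1.0 kcal/mol); at ωB97M-V/def2-TZVP the calculation gives 6.4 kcal/mol, a gap of 0.3 kcal/mol, inside the margin.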